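What can be read from the drawings before anything is computed? Two dienes, `[CH2:3]=[CH:8][C:2](=[CH2:4])S(C)(=O)=O` and `[CH2:3]=[CH:8][C:2](=[CH2:4])CC`, each meet the same lactone, `O=C1[CH:5]=[CH:1]CO1`. They differ in one group, on C2: a methylsulfonyl group in the first, an ethyl group in the second. Which reacting atoms does that group stand near? Two bonds form, C3-C5 and C4-C1, and C2 is part of neither. The group stands next to C4, which gains a bond, and C3 lies across C8 from it. In the lactone, C5 is bonded to the carbonyl carbon and C1 to the ring methylene. In both members the reacting atoms form a ring of six atoms at the transition state, endo.

What should such a change do? The forecaster reasoned that the carbonyl would make the double bond of the lactone electron-poor and that the diene would supply the electrons. It expected the barrier to fall as the diene grew electron-rich and to rise as the diene grew electron-poor. The ethyl group was thought to be a weak donor that would raise the occupied orbital of the diene and narrow the gap to the lactone. The methylsulfonyl group should pull density out of the diene, lower that orbital and widen the gap. Two electron-poor partners would then make a poorer match. The forecaster concluded that the ethyl member would have the lower barrier, and it guessed how wide the gap would be.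

One convention first: energies are given in electronic energy at ωB97M-V/def2-TZVP//B3LYP-D3(BJ)/def2-SVP in the gas phase, unless something else is named, and a barrier is counted from the separated molecules. The blind forecast that the ethyl member would have the lower barrier does not hold: the barrier in electronic energy above the separated molecules at ωB97M-V/def2-TZVP//B3LYP-D3(BJ)/def2-SVP in the gas phase for the ethyl member, 19.5 kcal/mol, is higher than that for the methylsulfonyl member, 16.8 kcal/mol. On the width of the gap, the blind forecast of 3.0 kcal/mol for the gap by which the ethyl member would lie below the other, both barriers taken in electronic energy above the separated molecules at ωB97M-V/def2-TZVP//B3LYP-D3(BJ)/def2-SVP in the gas phase, came out 5.7 kcal/mol too large. Stated from one member to the other, what is the difference? The barrier in electronic energy above the separated molecules at ωB97M-V/def2-TZVP//B3LYP-D3(BJ)/def2-SVP in the gas phase of the methylsulfonyl member lies 2.7 kcal/mol below that of the ethyl member.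

What do the two transition states look like, bond by bond? That needs a definition: bond orders are Wiberg bond orders in the IAO basis and charges are IAO charges, at B3LYP-D3(BJ)/def2-SVP. Where along the path does each stand? The transition state is early in both members. The group sits next to C4. The bond to ask about is C4-C1, and then C3-C5 at the other end of the diene. Their progress and the charges on the other reacting carbons can be taken at one look. The two members are about the same in the share of its change in bond order that C3-C5 has made, the share of its change in bond order that C4-C1 has made, the charge on C3, the charge on C5 and the charge on C1, all at the transition state. That leaves C4 itself, the atom beside the group. The optimised structures carry -0.27 e on C4 at the transition state of the ethyl member and -0.25 e on C4 at the transition state of the methylsulfonyl member.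

Where does the step end? The reaction energy in electronic energy between the separate, relaxed molecules of the two sides at ωB97M-V/def2-TZVP//B3LYP-D3(BJ)/def2-SVP in the gas phase for the methylsulfonyl member, -48.0 kcal/mol, is lower than that for the ethyl member, -44.5 kcal/mol. How far does the effect on the barrier hang on the level of the energies? The barrier in electronic energy above the separated molecules at B3LYP-D3(BJ)/def2-SVP in the gas phase for the ethyl member, 12.5 kcal/mol, is higher than that for the methylsulfonyl member, 8.6 kcal/mol.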